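`NC(=O)[C:1](=[CH2:9])/[CH:10]=[CH:7]\[CH:4]=[CH:8]/[CH3:3]`

A: Start with the reactant as drawn. An amide group sits on C1, right next to the methylene carbon C9. At the far end of the chain, C3 is a methyl carbon that carries H3, and its neighbour is C8. The step as drawn: `NC(=O)[C:1](=[CH2:9])/[CH:10]=[CH:7]\[CH:4]=[CH:8]/[CH3:3]>>NC(=O)/[C:1]([CH3:9])=[CH:10]/[CH:7]=[CH:4]\[CH:8]=[CH2:3]`.

B: Which bonds have to change?

A: H3-C9 forms and H3-C3 breaks. Along the chain C3, C8, C4, C7, C10, C1, C9 the drawing moves the double bonds. C3-C8 rises to a double bond, as do C4-C7 and C10-C1. C8-C4 drops to a single bond, and so do C7-C10 and C1-C9.

B: What name does the step go by?

A: As drawn, from left to right, this step is a [1,7]-sigmatropic hydrogen shift.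

B: What would one expect from the structures alone?

A: The forecaster reasoned that the double bonds would shift as the hydrogen crossed, so that no intermediate could exist. It expected a single smooth stage. It also expected the two bonds to the hydrogen to change together. The forecaster judged that the hydrogen should stand about midway between C3 and C9 at a central transition state.

B: And the height of the barrier?

A: The forecaster thought that the chain would have to coil for its two ends to meet, at some cost in energy. It reasoned that the amide group would lower the barrier a little by making C9 a slightly better acceptor for the hydrogen. From these two effects it guessed a figure.

B: Then let us walk the path from the reactant end. What are the terms?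

A: What follows is electronic energy at B3LYP-D3(BJ)/def2-SVP in the gas phase wherever nothing else is named, with each barrier counted from the minimum at the reactant end of the path. Also, bond orders are Wiberg bond orders in the IAO basis. Now watch H3 between C3 and C9. 3% into the stretch of the path in which the bonds change, the electronic energy at B3LYP-D3(BJ)/def2-SVP in the gas phase stands at 4.2 kcal/mol above the minimum at the reactant end of the path; H3-C9 is 2.00 Å long (bond order 0.05), H3-C3 is 1.11 Å long (0.88).

B: Where does the transition state lie?

A: The transition state lies at 52% of the stretch of the path in which the bonds change. The blind forecast that the transition state would be central holds: the two forming and breaking bonds have made 50% of their change in bond order at the transition state, on average: by that measure (under 40% early, over 60% late) it is central; where it lies on the way, in per cent of the stretch, is another measure.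

B: Do the two bonds change together or one after the other?

A: The blind forecast that the two bonds would change together along the path is left without a verdict here.

B: In how many stages does the path run?

A: The forecast that the path would run in one stage holds: the path runs in one stage.

B: How high is the climb?

A: The calculation gives a barrier in electronic energy above the minimum at the reactant end of the path at ωB97M-V/def2-TZVP//B3LYP-D3(BJ)/def2-SVP in the gas phase that comes to 23.7 kcal/mol. Beside it stands a barrier in electronic energy above the minimum at the reactant end of the path at B3LYP-D3(BJ)/def2-SVP in the gas phase that comes to 15.7 kcal/mol. The blind forecast of 22.0 kcal/mol for the barrier in electronic energy above the minimum at the reactant end of the path at B3LYP-D3(BJ)/def2-SVP in the gas phase lies 6.3 kcal/mol over the calculated value.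

B: Past the top, where do H3, C3 and C9 stand?

A: 96% into the stretch of the path in which the bonds change, the electronic energy at B3LYP-D3(BJ)/def2-SVP in the gas phase stands at 4.4 kcal/mol above the minimum at the reactant end of the path; H3-C9 is 1.11 Å long (bond order 0.87), H3-C3 is 1.94 Å long (0.06). At 96% of that stretch the path is not yet at its end: the energy there lies 4.3 kcal/mol above the minimum at the product end of the path. The step carries a 0.1 kcal/mol reaction energy in electronic energy between the minima at the two ends of the path at B3LYP-D3(BJ)/def2-SVP in the gas phase.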